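`C1CCC(/[CH:8]=[CH:9]\[CH2:5][O:3][C:6]#[N:2])C1>>C1CCC([C@@H:8]([N:2]=[C:6]=[O:3])[CH:9]=[CH2:5])C1`

`O=C(C(F)(F)F)/[CH:8]=[CH:9]\[CH2:5][O:3][C:6]#[N:2]>>O=C(C(F)(F)F)[C@@H:8]([N:2]=[C:6]=[O:3])[CH:9]=[CH2:5]`

Each of the two reactions drawn here, read from left to right, is a [3,3]-sigmatropic rearrangement of an allylic cyanate or thiocyanate to an isocyanate or isothiocyanate.

The two structures differ in one group, the substituent on C8: a saturated five-membered carbon ring in the cyclopentyl member, and in the trifluoroacetyl member a ketone carbonyl whose carbon carries a trifluoromethyl group. The remaining atoms of the two reactants are identical. Each reactant is an allylic cyanate: the cyano carbon C6, triple-bonded to N2, is attached to O3; O3 is attached to the methylene carbon C5; and C5 is joined to C9, which is double-bonded to C8. In both reactions N2-C8 forms, on the very atom that carries the varied group, and O3-C5 breaks. C6-O3 rises to a double bond, as does C5-C9, C9-C8 drops to a single bond, and N2, triple-bonded to C6 in the reactant, is double-bonded to it in the product. At the transition state the reacting atoms N2, C6, O3, C5, C9 and C8 form a ring of six atoms. Both products are isocyanates: C8 is a stereocentre bearing the isocyanate nitrogen, the varied group and a vinyl group made up of C9 and the methylene end C5.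

For either member a barrier is the height above the reactant at its lowest located minimum; a gap is called only where it is larger than 1.0 kcal/mol; the barriers are given in electronic energy, all of them at B3LYP-D3(BJ)/def2-SVP; the geometries come from the gas phase for both media.

The barriers in the gas phase are 15.0 kcal/mol for the cyclopentyl member and 16.8 kcal/mol for the trifluoroacetyl member; between the two lies a gap of 1.8 kcal/mol, the cyclopentyl member being the lower.

In a conductor-like polarizable continuum model of toluene the calculation gives 13.9 kcal/mol for the cyclopentyl member and 17.5 kcal/mol for the trifluoroacetyl member; between the two lies a gap of 3.6 kcal/mol, the cyclopentyl member being the lower.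

Between the gas phase and the conductor-like model of toluene the two barriers move by -1.1 kcal/mol (the cyclopentyl member) and +0.7 kcal/mol (the trifluoroacetyl member); the trifluoroacetyl member's barrier less the cyclopentyl member's makes a gap of +1.8 kcal/mol before the change and of +3.6 kcal/mol after, a move of 1.8 kcal/mol.

Over 206 counted pairs, made of 148 reactions of this class, the median size of a barrier's move is 0.6 kcal/mol, that of a gap's move 0.4 kcal/mol; 1.1 kcal/mol or less is the move of eight gaps in ten; counted over the 141 pairs whose gap is called in the gas phase: the same order in the conductor-like model of toluene in 137, the other order in none, too close to call in 4; this pair is one of those counted.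

Should a further pair of this class come up, the gap in the conductor-like model of toluene is usually found within 1.1 kcal/mol of the gap in the gas phase; against a gap's 0.4 kcal/mol, a barrier's own median move is 0.6 kcal/mol: more, but not twice as much; the 1.1 kcal/mol comes from the spread of the gaps' moves and says nothing of the error of the continuum model.

This pair's gap moves by 1.8 kcal/mol, beyond the allowance of 1.1 kcal/mol; the order of the two holds, with the cyclopentyl member the lower in the gas phase as in the conductor-like model of toluene.

How often such an estimate holds was counted on some computed cases of the class; for further cases it may hold less often.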